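Which bonds have to be made and broken in the step `COC(OC)[N+:2]([CH-:1][C:7](C)=[CH2:3])=[CH2:4]>>COC(OC)[N:2]1[CH:1]=[C:7](C)[CH2:3][CH2:4]1`?

The step drawn here, read from left to right, is a 1,5-electrocyclisation of a C-vinyl azomethine ylide.

C4-C3 has to be made, and it is the one new bond of the step; no bond is drawn as breaking. N2-C4 drops to a single bond, C7-C3 drops to a single bond, and C1-C7 rises to a double bond. The reactant carries a formal positive charge on N2 and a formal negative charge on C1, and the product carries neither. N2 bears a dimethoxymethyl group, a carbon with one hydrogen and two methoxy groups. C1 bears one hydrogen. C7 bears a methyl group and is bonded to C1 and C3. C3 and C4 are methylene ends in the reactant, each with two hydrogens and no other substituent. The new bond joins these two ends and closes a five-membered ring of N2, C1, C7, C3 and C4.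

Every structure stays as optimised in the gas phase; a solvent model changes the energy alone; barriers are heights above the reactant at its lowest located minimum; all barriers rest on electronic energies from B3LYP-D3(BJ)/def2-SVP. The barrier of this step is 8.6 kcal/mol in a conductor-like polarizable continuum model of acetonitrile, 8.3 kcal/mol in the SMD (solvation model based on density) continuum model of acetonitrile, and the shift is -0.3 kcal/mol. Across the 169 steps counted in this class, the shifts centre on a median of -0.5 kcal/mol, with eight of ten inside -0.6 kcal/mol to -0.3 kcal/mol; this step belongs to those counted and lies at the upper edge of that span. As for a further step of this class, the class's rule gives that step's barrier in the SMD model of acetonitrile as the one in the conductor-like model of acetonitrile less 0.5 kcal/mol, in most cases within 0.2 kcal/mol (so far does the span reach from its median); that margin is on the change of model alone. Carried out on this step, the rule gives 8.6 kcal/mol less 0.5 kcal/mol, that is 8.1 kcal/mol, beside 8.3 kcal/mol computed in the SMD model of acetonitrile; the gap, 0.2 kcal/mol, lies inside the margin; the barrier in the conductor-like model of acetonitrile, left as it is, lies 0.3 kcal/mol from the value computed in the SMD model of acetonitrile.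

How often such an estimate holds was counted on some computed cases of the class; for further cases it may hold less often.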